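Start with what sits on the reacting atoms, as drawn in `C/[N+:2]([CH2-:3])=[CH:1]\C#N.C/[CH:8]=[CH:7]/[N+](=O)[O-]>>C[N:2]1[CH2:3][C@@H:8](C)[C@H:7]([N+](=O)[O-])[C@@H:1]1C#N`. Two molecules stand on the left. In the first, C3 is a methylene end with two hydrogens and a formal negative charge. C3 is bonded to N2, which carries a methyl group and a formal positive charge. N2 is double-bonded to C1, and C1 holds one hydrogen and a cyano group. So the chain C3, N2, C1 has two different ends: hydrogens alone on C3, the cyano group on C1. In the second molecule, C7 and C8 are joined by a double bond. C7 holds one hydrogen and a nitro group. C8 holds one hydrogen and a methyl group. So each alkene carbon has one substituent, and the two substituents differ.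

The step drawn here, read from left to right, is a 1,3-dipolar cycloaddition of an azomethine ylide to an alkene.

Now the bonds, read from the labels. Two bonds form: C1-C7 and C3-C8. C1, the carbon with the cyano group, joins C7, the carbon with the nitro group. C3, the methylene end, joins C8, the carbon with the methyl group. C7-C8 drops to a single bond, and so does C1-N2. No bond breaks as drawn, and C3 is still bonded to N2 on the right. The formal charges on N2 and C3 are gone from the drawn product, so the nitro group alone keeps formal charges there.

The product is a five-membered ring of four carbons and one nitrogen. Walking round it: N2 with its methyl group, C3 with its two hydrogens, C8 with its methyl group, C7 with its nitro group, C1 with its cyano group, and back to N2. The cyano and nitro groups now sit on neighbouring ring carbons. C1, C7 and C8 are stereocentres as drawn, and C3 is not. No substituent changes its carbon and no hydrogen moves between atoms. The transition state of this step has the endo shape.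

At B3LYP-D3(BJ)/def2-SVP in the gas phase: electronic energies, counted from the complex of the two partners; a bond's progress is the share made of its change in Wiberg bond order between the path's two ends. The barrier comes to 2.2 kcal/mol, the reaction energy to -40.9 kcal/mol. At the saddle point C1-C7 measures 2.63 Å (bond order 0.16) and C3-C8 measures 2.28 Å (bond order 0.31). At the saddle point the two forming bonds have come 21% of their way on the mean; its class, 258 steps computed alike, has a median of 27%, with eight of ten from 20% to 30%: this step lies at the lower edge of that span, within a point of its end. Of these steps the half with a reaction energy of -43.0 kcal/mol or under has its saddle points at a median of 26%, the other half at 27%: within a point of each other: in this class the two halves do not part; this step is of the less downhill half. Beside two other classes computed alike, from the most downhill on, each with its median reaction energy and the median of how far the bonds have come at its saddle points: this step's class, 258 steps: -43.0 kcal/mol, 27%; a transfer of two hydrogens from formic acid to a carbonyl group, drawn as one step, 66 steps: -17.7 kcal/mol, 42%; a [1,5]-sigmatropic shift of a silyl group around a cyclopentadiene ring, 152 steps: +1.4 kcal/mol, 51%. In this step's class the bonds have come within 7 points of the class's median in eight of ten or more of the steps: so much to allow for on a next step of the class. For steps of this kind the more reliable ωB97M-V/def2-TZVP puts the reaction energy about 9 kcal/mol lower than B3LYP-D3(BJ)/def2-SVP does, which would make it about -50 kcal/mol for this step. At ωB97M-V/def2-TZVP the median reaction energy for this step's class would be about -52 kcal/mol in place of -43.0 kcal/mol.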